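`[CH4:1].[NH2+]=[C-:2]/[N:8]=[N:7]/C(=O)O`

Five atoms make up the ring in which the bonds change at the saddle point: C1, H1, N7, N8 and C2. It helps to see where each of them comes from. Methane, `[CH4:1]`, brings C1 and H1. The partner, `[NH2+]=[C-:2]/[N:8]=[N:7]/C(=O)O`, brings the other three in a row: C2, drawn with a negative charge next to a positively charged amino nitrogen, then N8, then N7, which carries the carboxylic acid group.

The product is `N/[C:2](=[N:8]/[NH:7]C(=O)O)[CH3:1]`. Reading from one side of the arrow to the other, the methyl carbon ends up on C2, so C1-C2 forms. The hydrogen ends up on the nitrogen that bears the acid group, so N7-H1 forms. The price is a bond of methane: C1-H1 breaks. All of this happens in the same step, `[CH4:1].[NH2+]=[C-:2]/[N:8]=[N:7]/C(=O)O>>N/[C:2](=[N:8]/[NH:7]C(=O)O)[CH3:1]`.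

For someone who plans reactions, the point of interest is how high the climb to that saddle point is, and a barrier is always a barrier at some named level. The geometries, the saddle point and the minima on both sides of it, were optimised at B3LYP-D3(BJ)/def2-SVP in the gas phase; the other levels are single points on those geometries. How high is the barrier at the geometry's own level? What do the other three levels give for it? By how much does the number move from one to the other?

A word on the convention comes in front of the energies: barriers are counted from the separated molecules; unless something else is named they are given in electronic energy, in the gas phase, at B3LYP-D3(BJ)/def2-SVP.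

The calculation gives the whole set of barriers: on the geometries optimised at B3LYP-D3(BJ)/def2-SVP, the saddle point's and those of the minima on both sides, the barrier in electronic energy above the separated molecules in the gas phase comes to 31.0 kcal/mol at B3LYP-D3(BJ)/def2-SVP, 34.7 kcal/mol at B3LYP/def2-SVP, 35.6 kcal/mol at M06-2X/def2-TZVP and 33.1 kcal/mol at ωB97M-V/def2-TZVP.

Two of these levels differ only in the dispersion term, and the calculation finds that at B3LYP-D3(BJ)/def2-SVP, in electronic energy, the D3(BJ) dispersion term lowers the barrier, counted from the separated molecules, by 3.7 kcal/mol.

Now the shifts against the geometry's own level, in the same order of levels. According to the calculation, going from B3LYP-D3(BJ)/def2-SVP to M06-2X/def2-TZVP//B3LYP-D3(BJ)/def2-SVP, in electronic energy in the gas phase, raises the barrier, counted from the separated molecules, by 4.7 kcal/mol. For the remaining level the calculation finds that going from B3LYP-D3(BJ)/def2-SVP to ωB97M-V/def2-TZVP//B3LYP-D3(BJ)/def2-SVP, in electronic energy in the gas phase, raises the barrier, counted from the separated molecules, by 2.2 kcal/mol.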